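Which bonds have to be made and broken, and between which labelled atoms, in `C[C:8](=[O:2])[N:5](C)[SiH2:4]c1ccccc1Cl>>C/[C:8]([O:2][SiH2:4]c1ccccc1Cl)=[N:5]\C`? The step drawn here, read from left to right, is a 1,3-shift of a silyl group from nitrogen to oxygen. Si4-O2 is the new bond on the product side, and Si4-N5 is the bond that is gone. What do you have on the left? An amide: C8 carries a methyl group and a double bond to O2, and N5 is joined to C8, to a methyl group of its own and to Si4. And what is Si4 on that side? A silicon with two hydrogens and a benzene ring, and that ring bears a chlorine on the carbon next to the one bonded to silicon. What stands on the right? An imidate, in which O2 links C8 to Si4. C8-O2 drops to a single bond, and N5-C8 rises to a double bond. N5 has just two partners there, C8 and its methyl group. How is that double bond drawn? The methyl group on N5 stands on the same side as the methyl group on C8, across from O2. Where do the two ends of the shift lie? N5 and O2 are both bonded to C8, on the left and on the right, so the silyl group changes between two neighbours of one carbon.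

A reaction energy is the difference between the reactant and the product, each at its lowest located minimum; the energies are electronic, in the gas phase; both levels are run on one set of geometries, from B3LYP-D3(BJ)/def2-SVP. The reaction energy of this step is 4.3 kcal/mol at M06-2X/def2-TZVP, 5.6 kcal/mol at ωB97M-V/def2-TZVP: the reaction energy shifts by +1.3 kcal/mol. Among the 201 steps counted for this class, the same change of level shifts the reaction energy by +1.0 kcal/mol in the median, by +0.6 kcal/mol to +1.4 kcal/mol in eight of ten; this step, one of those counted, lies inside that span. For a further step in this class, its reaction energy at M06-2X/def2-TZVP plus 1.0 kcal/mol stands for the one at ωB97M-V/def2-TZVP, allowing 0.4 kcal/mol, as far as that span reaches from the median; such a margin covers the move from one level to the other and says nothing of the error left at the second. Worked on this step, 4.3 kcal/mol plus 1.0 kcal/mol makes 5.3 kcal/mol; at ωB97M-V/def2-TZVP the calculation gives 5.6 kcal/mol, 0.3 kcal/mol away, inside the margin; taken over unchanged, the value at M06-2X/def2-TZVP would lie 1.3 kcal/mol from the one at ωB97M-V/def2-TZVP.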